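`C=[CH:9][N:3](O)[C:2](=O)[OH:1]`

What can be read off the reactant before any number is asked for? In `C=[CH:9][N:3](O)[C:2](O)=[O:8]` the nitrogen N3 carries three groups: a hydroxyl group, the vinyl carbon C9 and the carboxyl carbon C2. C2 in turn bears two oxygens, the carbonyl oxygen O8 and the hydroxyl oxygen O1. Either oxygen can receive the vinyl group, and that is the fork.

Which bonds does each channel change? In channel 1, `C=[CH:9][N:3](O)[C:2](O)=[O:8]>>C=[CH:9][O:8]/[C:2](O)=[N:3]\O`, N3-C9 breaks and C9-O8 forms, and the product is one molecule. In channel 2, `C=[CH:9][N:3](O)[C:2](=O)[OH:1]>>C=[CH:9][OH:1].O=[C:2]=[N:3]O`, N3-C9 breaks, C9-O1 forms and C2-O1 breaks, and the product side is two molecules, `C=CO` and `O=C=NO`. In both channels the reacting atoms form a ring of four atoms at the transition state.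

What would one say from the structures alone? The forecaster reasoned that channel 1 would need only one bond made and one broken, and that C2 would keep its neighbours throughout. The forecaster argued that channel 2 would have to cut an additional strong bond to a hydroxyl oxygen within the same tight ring. It reasoned that the reward of splitting into two molecules would arrive only after the transition state. The forecaster expected that channel 1 would have the lower barrier.

How far have the bonds come at each saddle point? A convention has to be fixed here: bond orders are Wiberg bond orders in the IAO basis and charges are IAO charges, at B3LYP-D3(BJ)/def2-SVP on the data set's geometries. For channel 1 the calculation gives that on average the two forming and breaking bonds stand at 52% of their change in bond order at the transition state of channel 1. For channel 2 it gives that on average the three forming and breaking bonds stand at 52% of their change in bond order at the transition state of channel 2. On the position of the saddle points: the transition state is central in both channels.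

How high does each saddle point stand? That question needs a convention for energies: unless something else is named, an energy here is an electronic energy at B3LYP-D3/TZVP in the gas phase, and a barrier is counted from the reactant as the data set optimised it on its own. The energies are the RGD1 data set's own, at B3LYP-D3/TZVP; the set assigned each saddle point to its reaction with a trained classifier and reports no path followed from any of them at a DFT level; bond orders and charges are ours, at B3LYP-D3(BJ)/def2-SVP on the data set's geometries. On which barrier lies below the other: the blind forecast that channel 1 would have the lower barrier holds: the barrier in electronic energy at B3LYP-D3/TZVP in the gas phase (above the reactant as the data set optimised it on its own) on channel 1, 66.8 kcal/mol, is lower than that on channel 2, 81.4 kcal/mol. The calculation gives the difference directly: the barrier in electronic energy at B3LYP-D3/TZVP in the gas phase (above the reactant as the data set optimised it on its own) of channel 2 lies 14.6 kcal/mol above that of channel 1. On the size of that gap: the blind forecast of 7.0 kcal/mol for the gap by which channel 1 would lie below the other, both barriers taken in electronic energy at B3LYP-D3/TZVP in the gas phase (above the reactant as the data set optimised it on its own), came out 7.6 kcal/mol too small. The verdict of the calculation is that channel 1 is favoured over channel 2, of the channels that the data set holds from this reactant.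

What do the two product sides cost? According to the calculation, the reaction energy in electronic energy at B3LYP-D3/TZVP in the gas phase (between the molecules of the two sides, each as the data set optimised it on its own) on channel 1, 22.6 kcal/mol, is lower than that on channel 2, 33.9 kcal/mol.

What sets the two transition states apart? On what they share: the two channels are about the same in the charge on C9 and the synchronicity, all at the transition state. The receiving oxygen is a different atom in each channel; the calculation puts -0.41 e on O8 at the transition state of channel 1 and -0.39 e on O1 at the transition state of channel 2. The carbon that gives up its hydroxyl oxygen carries 0.53 e on C2. On the nitrogen that gives up the vinyl group, the charge on N3 at the transition state of channel 2, -0.18 e, is more positive than that at the transition state of channel 1, -0.21 e.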